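`C=[CH:5]C.C[C:9](=O)[N:3](O)O`

C9-C5 and N3-H5 are the bonds to be made, C5-H5 and N3-C9 the bonds to be broken, in the labelled reaction `C=[CH:5]C.C[C:9](=O)[N:3](O)O>>C=[C:5](C)[C:9](C)=O.O[NH:3]O`. A class here gathers steps in which the same bonds change; in this step a carbon-carbon bond forms, a hydrogen-nitrogen bond forms, a carbon-hydrogen bond breaks and a carbon-nitrogen bond breaks; its fellow members are steps that start from two molecules, from a public data set, recomputed here. Membership goes by the changing bonds and by which of them share an atom, not by what else the molecules bear; the largest member has 10 non-hydrogen atoms. One reactant, `C=[CH:5]C`, is propene, and its reacting carbon C5 is the central alkene carbon: doubly bonded to a methylene end, it carries a methyl group and the vinylic hydrogen H5. The other reactant, `C[C:9](=O)[N:3](O)O`, is an amide: C9 is its carbonyl carbon, bearing the carbonyl oxygen and a methyl group as well as N3, and N3 carries two hydroxy groups. Neither molecule has a ring or a formal charge as drawn. C5-H5 breaks, and the hydrogen H5 is taken up by N3, where N3-H5 forms. N3-C9 breaks, and the acetyl carbon C9 is taken up by C5, where C9-C5 forms. At the saddle point C5, H5, N3 and C9 form a ring of four atoms. New in the ketone `C=[C:5](C)[C:9](C)=O` is the bond from C5 to C9: C5 now bears the acetyl group along with its methyl group and methylene end, and N3 in `ONO`, dihydroxyamine, now bears H5 along with its two hydroxy groups. B3LYP-D3(BJ)/def2-SVP for energies, geometries and harmonic frequencies alike, ideal gases at 298.15 K and 1 atm each; in this class two molecules meet at the saddle point, and barriers count from the separated molecules. Zero-point energy, thermal enthalpy and entropy all change on the way up; the first two changes, and minus the temperature times the third, make the electronic barrier a free energy of activation. This step's barrier goes from 56.0 kcal/mol in electronic energy to 67.2 kcal/mol in free energy: by +11.2 kcal/mol. By itself the entropy term is +13.6 kcal/mol: two molecules that moved freely are one unit at the saddle point, and that motion is now vibration. 130 of this class's steps give a median correction of +9.7 kcal/mol; their middle four fifths span +8.3 kcal/mol to +11.2 kcal/mol; the step told here lies at the upper end of that range. With only the electronic barrier of a further step in hand: add 9.7 kcal/mol, keep 1.5 kcal/mol as margin; at least four of five counted steps lay inside. Checked on this step itself: 65.7 kcal/mol from the rule, 67.2 kcal/mol from the calculation, a distance of 1.5 kcal/mol, inside the margin.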